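Let us begin with what sits on the reacting atoms in the drawing: `Fc1c(F)c(F)c([N:5]=[N+:6]=[N-:1])c(F)c1F.C[C:8](C)=[CH:9]CC#N>>C[C:8]1(C)[N:1]=[N:6][N:5](c2c(F)c(F)c(F)c(F)c2F)[C@H:9]1CC#N`. On the azide side, N5 carries the benzene ring with its five fluorine atoms, N6 bears the formal positive charge, and N1 is the bare end with the formal negative charge. On the alkene side, C8 carries two methyl groups, and C9 carries one hydrogen and a methylene arm that ends in the cyano group.

As drawn, from left to right, this step is a 1,3-dipolar cycloaddition of an azide to an alkene.

Two bonds form, N5-C9 and N1-C8. So the nitrogen with the ring goes to the carbon with the arm, and the bare end goes to the carbon with the two methyl groups. C9-C8 drops to a single bond, and N5-N6 drops to a single bond too.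

We have one set of structures to work with: the saddle point and the minima on both sides are optimised at B3LYP-D3(BJ)/def2-SVP, in gas phase. At the saddle point the reacting atoms form a ring of five atoms. Every other level here is a single point on those structures. What stands open, then? How high is the barrier at each level? How far apart do the levels put it? And what does the reaction energy come to at each?

Unless something else is named, an energy here is an electronic energy at B3LYP-D3(BJ)/def2-SVP in the gas phase and a barrier is counted from the separated molecules.

With the geometry's own level on the board, the calculation gives a 10.3 kcal/mol barrier at B3LYP-D3(BJ)/def2-SVP in the gas phase, in electronic energy, above the separated molecules. Now we keep the structures and change the level. The first single point comes out with a 15.3 kcal/mol barrier at M06-2X/6-311+G(d,p)//B3LYP-D3(BJ)/def2-SVP in the gas phase, in electronic energy, above the separated molecules. The second single point brings a 16.3 kcal/mol barrier at ωB97X-D/6-311+G(d,p)//B3LYP-D3(BJ)/def2-SVP in the gas phase, in electronic energy, above the separated molecules.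

Now the other end of the step, the product against the two starting molecules. The geometry's own level yields a reaction energy of -29.5 kcal/mol at B3LYP-D3(BJ)/def2-SVP in the gas phase, in electronic energy, between the separate, relaxed molecules of the two sides. The first single point has a reaction energy of -34.9 kcal/mol at M06-2X/6-311+G(d,p)//B3LYP-D3(BJ)/def2-SVP in the gas phase, in electronic energy, between the separate, relaxed molecules of the two sides. The second has a reaction energy of -34.8 kcal/mol at ωB97X-D/6-311+G(d,p)//B3LYP-D3(BJ)/def2-SVP in the gas phase, in electronic energy, between the separate, relaxed molecules of the two sides.

Back to the barriers: we now set each single point beside the geometry's own level, in the same order. For the first single point, set against B3LYP-D3(BJ)/def2-SVP, M06-2X/6-311+G(d,p)//B3LYP-D3(BJ)/def2-SVP raises the barrier, counted from the separated molecules, by 5.0 kcal/mol; both barriers are in electronic energy in the gas phase. For the second, set against B3LYP-D3(BJ)/def2-SVP, ωB97X-D/6-311+G(d,p)//B3LYP-D3(BJ)/def2-SVP raises the barrier, counted from the separated molecules, by 6.0 kcal/mol; both barriers are in electronic energy in the gas phase.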